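The ring of the reacting atoms at the saddle point of the step `C[Si](C)(C)O[C:3]([CH:7]=[CH2:9])=[CH2:2].FC[CH:6]=[O:4]>>C[Si](C)(C)O[C:3]1=[CH:7][CH2:9][O:4][C@H:6](CF)[CH2:2]1` has six members. Four of them, C2, C3, C7 and C9, come from `C=CC(=C)O[Si](C)(C)C`, and two, C6 and O4, come from `O=CCF`. As drawn, from left to right, this step is a hetero-Diels-Alder reaction of a diene with a heterodienophile.

Reading the two sides atom by atom, C2 is a methylene end joined to C3, and C9 is a methylene end joined to C7. C3 carries the oxygen of the trimethylsilyloxy group, and C6 carries the fluoromethyl group. Two bonds form: C2-C6 forms between two carbons, and C9-O4 forms between a carbon and the aldehyde oxygen. On the product side, C3-C7 rises to a double bond, C2-C3 drops to a single bond, C7-C9 drops to a single bond, and C6-O4 drops to a single bond. The product contains a ring of six atoms that holds O4, with the trimethylsilyloxy group on C3 and the fluoromethyl group on C6.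

The saddle point and the minima on both sides were optimised at B3LYP-D3(BJ)/def2-SVP in gas phase, and that is the geometry's own level. Every other level named below is a single point on those structures. How high is the saddle point above the separated molecules? What energy lies between the two sides of the reaction? And how far does each number differ from one level to the next?

Energies are given in electronic energy at B3LYP-D3(BJ)/def2-SVP in the gas phase and a barrier is counted from the separated molecules, unless something else is named. The calculation gives a barrier that comes to 11.6 kcal/mol above the separated molecules, in electronic energy at B3LYP-D3(BJ)/def2-SVP in the gas phase. For the step as a whole, the computed result is a reaction energy of -29.8 kcal/mol between the separate, relaxed molecules of the two sides, in electronic energy at B3LYP-D3(BJ)/def2-SVP in the gas phase.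

The next level to take differs from the geometry's own by the dispersion term alone. Here the step has a barrier that comes to 18.7 kcal/mol above the separated molecules, in electronic energy at B3LYP/def2-SVP//B3LYP-D3(BJ)/def2-SVP in the gas phase. Between its two sides the computed value is a reaction energy of -22.3 kcal/mol between the separate, relaxed molecules of the two sides, in electronic energy at B3LYP/def2-SVP//B3LYP-D3(BJ)/def2-SVP in the gas phase. At B3LYP-D3(BJ)/def2-SVP, in electronic energy, the D3(BJ) dispersion term lowers the barrier, counted from the separated molecules, by 7.1 kcal/mol.

The remaining two levels each change both the functional and the basis set. With the first of them, the step comes out with a barrier that comes to 17.5 kcal/mol above the separated molecules, in electronic energy at M06-2X/6-311+G(d,p)//B3LYP-D3(BJ)/def2-SVP in the gas phase. The two sides then stand apart by a reaction energy of -29.6 kcal/mol between the separate, relaxed molecules of the two sides, in electronic energy at M06-2X/6-311+G(d,p)//B3LYP-D3(BJ)/def2-SVP in the gas phase. With B3LYP-D3(BJ)/def2-SVP as the reference, M06-2X/6-311+G(d,p)//B3LYP-D3(BJ)/def2-SVP gives a barrier, counted from the separated molecules, that is 5.9 kcal/mol higher, in electronic energy in the gas phase.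

The last level brings a barrier that comes to 18.7 kcal/mol above the separated molecules, in electronic energy at ωB97M-V/def2-TZVP//B3LYP-D3(BJ)/def2-SVP in the gas phase. For the step as a whole it yields a reaction energy of -28.4 kcal/mol between the separate, relaxed molecules of the two sides, in electronic energy at ωB97M-V/def2-TZVP//B3LYP-D3(BJ)/def2-SVP in the gas phase. With B3LYP-D3(BJ)/def2-SVP as the reference, ωB97M-V/def2-TZVP//B3LYP-D3(BJ)/def2-SVP gives a barrier, counted from the separated molecules, that is 7.1 kcal/mol higher, in electronic energy in the gas phase.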